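At the reactant end of the path, before any bond has started to change, what molecule stands there? It is `C/[CH:1]=[CH:7]/[CH2:5][CH2:2]/[CH:3]=[CH:9]/F`, an open chain of seven carbon atoms with two carbon-carbon double bonds and one fluorine atom. Read along the labels, a methyl group sits on C1, C1 is double-bonded to C7, C7 is joined to the methylene carbon C5, C5 to the methylene carbon C2, C2 to C3, and C3 is double-bonded to C9, which carries the fluorine.

What does the step make of this chain? As drawn, the step is `C/[CH:1]=[CH:7]/[CH2:5][CH2:2]/[CH:3]=[CH:9]/F>>C[C@@H:1]([CH:7]=[CH2:5])[C@H:9](F)[CH:3]=[CH2:2]`. The step drawn here, read from left to right, is a Cope rearrangement. The product, `C=C[C@@H](F)[C@@H](C)C=C`, is an isomer of the reactant. It again has two carbon-carbon double bonds, now each at an end of the chain.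

Which bonds form and which break? One of each. C1-C9 forms, a new carbon-carbon single bond between the two atoms that end the stretch C1, C7, C5, C2, C3, C9. C5-C2 breaks, and with it the link between the two methylene carbons is lost.

What becomes of the double bonds? C1-C7 drops to a single bond, and C3-C9 drops to a single bond. C7-C5 rises to a double bond, and C2-C3 rises to a double bond. In the product, C7 and C5 make up a vinyl group on C1, and C3 and C2 make up a vinyl group on C9.

What do the reacting atoms carry? Of the six, C1 bears the methyl group and one hydrogen, and C9 bears the fluorine and one hydrogen. C7 and C3 each bear one hydrogen, and C5 and C2 each bear two. The new bond therefore joins the carbon with the methyl group to the carbon with the fluorine. In the product, C1 holds hydrogen, methyl, vinyl and C9, and C9 holds hydrogen, fluorine, vinyl and C1. Each of the two is a stereocentre, drawn with a defined configuration.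

What shape do these atoms take on the path? At the saddle point, C1, C7, C5, C2, C3 and C9 form a ring of six atoms, in a boat shape.

A bond's progress is the share made of its change in Wiberg bond order from end to end of the path; the energies, electronic, in the gas phase, at B3LYP-D3(BJ)/def2-SVP, count from the minimum at the reactant end of the path. The barrier comes to 40.6 kcal/mol, the reaction energy to +1.7 kcal/mol. At the saddle point C1-C9 measures 2.24 Å (bond order 0.37) and C5-C2 measures 2.28 Å (bond order 0.36).

51%: so far, on the mean, the two forming and breaking bonds have come at the saddle point; over 509 steps of the class, computed alike, the median is 49%, and the middle eight tenths run from 47% to 53%: this step lies inside that span. Up to a reaction energy of -2.0 kcal/mol, their median, these steps make up the half with the lower reaction energies, with saddle points at a median of 48%; the other half at 50%: in this class the bonds have come less far at the saddle points of the steps with the lower reaction energies; this step is of the half with the higher reaction energies. Three classes, computed alike and ordered by their median reaction energies, each with that median and, behind it, the median of how far the bonds have come at its saddle points: a Diels-Alder reaction, 3,848 steps: -34.9 kcal/mol, 35%; a 1,3-dipolar cycloaddition of an azimine to an alkene, 45 steps: -26.9 kcal/mol, 39%; this step's class, 509 steps: -2.0 kcal/mol, 49%. Eight of ten or more of the steps of this step's class keep within 4 points of its median; allow for as much on a next step of the class; less far the lower that next step's reaction energy. For steps of this kind the more reliable ωB97M-V/def2-TZVP puts the barrier about 7 kcal/mol higher than B3LYP-D3(BJ)/def2-SVP does, which would make it about 48 kcal/mol for this step.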